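The forecaster had in front of it the structures, the bonds that change, the level and the medium, and every number of the calculation stayed hidden from it. The step as drawn is `C/[C:6]([CH3:8])=[CH:7]/[CH:2]=[N:5]/c1ccc(F)cc1>>C[C:6](=[CH2:8])/[CH:7]=[CH:2]\[NH:5]c1ccc(F)cc1`. As drawn, from left to right, this step is a [1,5] sigmatropic shift of hydrogen from a methyl group, cis to the imine carbon and facing the lone pair of nitrogen, to the nitrogen of a 1-azadiene, giving a dienamine.

Read off the drawing, H8 leaves C8 and ends on N5, so H8-C8 breaks and H8-N5 forms. C8-C6 rises to a double bond and C6-C7 drops to a single bond. C7-C2 rises to a double bond and C2-N5 drops to a single bond. N5 carries the para-fluorophenyl group on both sides of the arrow, and C6 keeps its other methyl group.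

From these structures the forecaster reasoned that H8 would travel through space from C8 to N5 while the double bonds of the chain shifted by one position. It reasoned that the step would be costly because H8 would have to be shared between two centres while the chain bent into a loop. The nitrogen end should help somewhat, since its lone pair and electronegativity should stabilize the partly transferred hydrogen. It expected the para-fluorophenyl group to delocalize the developing charge a little. The forecaster judged the barrier by balancing the cost of the loop against the help from nitrogen. For the transition state it expected a central position, with H8 roughly midway between C8 and N5. It reasoned that H8-C8 would be stretched a bit beyond H8-N5 because equilibrium bonds from nitrogen to hydrogen would be shorter.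

The calculation can now be taken item by item, beginning with the geometry. At the carbon end, the optimised structures have H8-C8 at 1.10 Å at the reactant end of the path and H8-C8 at 1.40 Å at the transition state. The forecast of 1.40 Å for H8-C8 came out exactly right, which counts as a hit. At the nitrogen end, the saddle point has H8-N5 at 1.32 Å. The forecast of 1.32 Å for H8-N5 came out exactly right, which counts as a hit. The product structure then carries H8-N5 at 1.02 Å at the product end of the path.

The next question is how far each bond has come, and here by bond order is meant the Wiberg bond order in the IAO basis, by charge the IAO charge, at B3LYP-D3(BJ)/def2-SVP. For the migrating hydrogen, the calculation gives H8-C8 with a bond order of 0.44 at the transition state and H8-N5 with a bond order of 0.44. In the chain, the saddle point has C8-C6 with a bond order of 1.33 and C6-C7 with a bond order of 1.42. The other two bonds of the chain stand as C7-C2 with a bond order of 1.37 and C2-N5 with a bond order of 1.48. Expressed as progress, H8-C8 has made 54% of its change in bond order, and H8-N5 has made 50% of its change in bond order. The two forming and breaking bonds have made 52% of their change in bond order on average, with a synchronicity of 0.97 at the transition state. The blind forecast that the transition state would be central holds: the saddle point is central. Of the two bonds to H8, H8-C8 and H8-N5 are about equally far along at the transition state, and the path has a single stage.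

Energies remain. Unless something else is named, barriers are counted from the minimum at the reactant end of the path and given in enthalpy, in the gas phase, at ωB97M-V/def2-TZVP//B3LYP-D3(BJ)/def2-SVP. For the overall step the calculation has a reaction energy of 3.8 kcal/mol at ωB97M-V/def2-TZVP//B3LYP-D3(BJ)/def2-SVP in the gas phase, in enthalpy, between the minima at the two ends of the path. The climb to the saddle point comes out as a 25.9 kcal/mol barrier at ωB97M-V/def2-TZVP//B3LYP-D3(BJ)/def2-SVP in the gas phase, in enthalpy, above the minimum at the reactant end of the path. The blind forecast of 36.0 kcal/mol for the barrier in enthalpy above the minimum at the reactant end of the path at ωB97M-V/def2-TZVP//B3LYP-D3(BJ)/def2-SVP in the gas phase came out 10.1 kcal/mol too high.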